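Look first at the two ring compounds on the board, `Fc1ccc([C@@H:9]2[CH2:6][CH:2]=[N:8]2)cc1` and `N#Cc1ccc([C@H:9]2[CH2:6][CH:2]=[N:8]2)cc1`. Each is a four-membered ring with one carbon-nitrogen double bond. Which atom carries the aryl group? C9, the carbon bonded to N8 and C6. What is the one change? The para position of that aryl ring holds a fluorine in the 4-fluorophenyl member and a cyano group in the 4-cyanophenyl member. That group sits further off, one ring away from C9.

And what must happen to the ring? C6-C9 breaks, C6-C2 rises to a double bond, N8-C9 rises to a double bond, and C2-N8 drops to a single bond. You open the ring and arrive at `C=C/N=C/c1ccc(F)cc1` and `C=C/N=C/c1ccc(C#N)cc1`.

What would you expect from the structures alone? The forecaster reasoned that C9 would develop a p orbital conjugated with the aryl ring. It expected that anything stabilising this orbital would lower the barrier. A para cyano group should extend the delocalisation, and a para fluorine should leave it nearly unchanged. The forecaster concluded that the 4-cyanophenyl member would have the lower barrier. It thought that a group one ring away from C9 would shift the barrier only a little.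

Barriers are counted from the reactant at its lowest located minimum; unless something else is named they are given in electronic energy, in the gas phase, at ωB97M-V/def2-TZVP//B3LYP-D3(BJ)/def2-SVP. On the direction of the effect, the blind forecast that the 4-cyanophenyl member would have the lower barrier does not hold: the barrier in electronic energy above the reactant at its lowest located minimum at ωB97M-V/def2-TZVP//B3LYP-D3(BJ)/def2-SVP in the gas phase for the 4-cyanophenyl member, 30.6 kcal/mol, is higher than that for the 4-fluorophenyl member, 29.4 kcal/mol. The blind forecast of 1.5 kcal/mol for the gap by which the 4-cyanophenyl member would lie below the other, both barriers taken in electronic energy above the reactant at its lowest located minimum at ωB97M-V/def2-TZVP//B3LYP-D3(BJ)/def2-SVP in the gas phase, came out 2.7 kcal/mol too large. Side by side, the barrier in electronic energy above the reactant at its lowest located minimum at ωB97M-V/def2-TZVP//B3LYP-D3(BJ)/def2-SVP in the gas phase of the 4-cyanophenyl member lies 1.2 kcal/mol above that of the 4-fluorophenyl member.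

Now look at each member's transition state. The aryl group stands on C9. The bond to ask about is C6-C9, along with the charges on its two carbons. The bond orders are of Wiberg's kind, in the IAO basis and the charges are IAO charges, at B3LYP-D3(BJ)/def2-SVP. The two members are about the same in the C6-C9 distance, the charge on C6 and the charge on C9, all at the transition state. And the position of the saddle point along the path? The transition state is central in both members.

Where does the step end for you, once the ring is open? The reaction energy in electronic energy between the separate, relaxed molecules of the two sides at ωB97M-V/def2-TZVP//B3LYP-D3(BJ)/def2-SVP in the gas phase for the 4-cyanophenyl member, -8.4 kcal/mol, is higher than that for the 4-fluorophenyl member, -9.6 kcal/mol.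

Finally, back to the barriers: the barrier in electronic energy above the reactant at its lowest located minimum at B3LYP-D3(BJ)/def2-SVP in the gas phase for the 4-fluorophenyl member, 25.5 kcal/mol, and that for the 4-cyanophenyl member, 26.4 kcal/mol, are about the same.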